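`C[c:3]1[n:5][n:4][cH:1][n:8][n:10]1.O=C(C(F)(F)F)[CH:11]=[CH2:2]>>C[C@@:3]12[N:5]=[N:4][C@@H:1]([N:8]=[N:10]1)[CH2:2][C@H:11]2C(=O)C(F)(F)F`

`C[c:3]1[n:5][n:4][cH:1][n:8][n:10]1.COC(=O)[CH:11]=[CH2:2]>>COC(=O)[C@@H:11]1[C@:3]2(C)[N:5]=[N:4][C@@H:1]([N:8]=[N:10]2)[CH2:2]1`

The pair shown is made of two reactions of a single class: each time, from left to right as drawn, a Diels-Alder reaction of an azine with an alkene or allene.

One group is changed between the two drawings, the group on C11: the trifluoroacetyl member has a trifluoroacetyl group there, the methoxycarbonyl member a methoxycarbonyl group. The left-hand side of each reaction holds two separate molecules. One of them is common to both members: a six-membered ring of two carbons and four nitrogens, with a methyl group on one carbon and a hydrogen on the other. Going round, that ring reads C3, N5, N4, C1, N8, N10, with the methyl group on C3 and the hydrogen on C1. The other molecule is an alkene whose terminal methylene carbon C2 is double-bonded to C11. The right-hand side of each reaction holds one bicyclic molecule, with C3 and C1 as bridgeheads, linked by the three two-atom bridges N5-N4, N10-N8 and C11-C2. Two bonds form, C3-C11 and C1-C2, and no link between two atoms is gone. C11-C2 drops to a single bond. N5-N4 rises to a double bond, and so does N10-N8. C3-N5, C3-N10, N4-C1 and N8-C1 each drop to a single bond. On both sides the changed group stands directly on C11, itself an atom whose bonds change: on the left-hand side on a carbon of the double bond, on the right-hand side on a bridge carbon bonded to C3.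

The reaction energies compared are electronic ones, for the gas phase; either member's reaction energy is a difference between the separate, relaxed molecules of the two sides: right-hand side less left-hand side; the four numbers rest on the structures optimised at B3LYP-D3(BJ)/def2-SVP; a difference of 1.0 kcal/mol or less is too close to call; above that, the lower reaction energy is the more negative or less positive one. At B3LYP-D3(BJ)/def2-SVP the reaction energy of the trifluoroacetyl member is -18.6 kcal/mol and that of the methoxycarbonyl member -21.0 kcal/mol: a difference of 2.4 kcal/mol, and the methoxycarbonyl member lies lower. Taken at ωB97M-V/def2-TZVP, the reaction energy is -21.0 kcal/mol in the trifluoroacetyl member's case and -23.9 kcal/mol in the methoxycarbonyl member's; the methoxycarbonyl member's reaction energy is the lower of the two, by 2.9 kcal/mol. The difference, the methoxycarbonyl member's reaction energy less the trifluoroacetyl member's, is what a formal exchange would cost or give: the methoxycarbonyl member's reaction forwards together with the trifluoroacetyl member's backwards. The shifts from B3LYP-D3(BJ)/def2-SVP to ωB97M-V/def2-TZVP are -2.4 kcal/mol (the trifluoroacetyl member) and -2.9 kcal/mol (the methoxycarbonyl member); the difference between the two changes by 0.5 kcal/mol, from -2.4 kcal/mol to -2.9 kcal/mol. For this class the count runs over 319 pairs, which draw on 277 reactions: one reaction energy shifts by 3.7 kcal/mol and a pair's difference by 0.6 kcal/mol (median sizes); in eight pairs out of ten the difference changes by 1.2 kcal/mol at most; ranking is possible at B3LYP-D3(BJ)/def2-SVP for 233 pairs: at ωB97M-V/def2-TZVP the ranking comes out the same in 198, opposite in 1, too close to call in 34; this pair was itself counted for the class. For a pair of the class that was not counted, estimate the difference at ωB97M-V/def2-TZVP by the one at B3LYP-D3(BJ)/def2-SVP; eight times out of ten the two lie within 1.2 kcal/mol; the ranking is kept in 198 of 233 ranked pairs; single reaction energies are shifted at least twice as much, 3.7 kcal/mol against 0.6 kcal/mol in the median; the accuracy of either level is not what these counts test. For this pair the rule is off by 0.5 kcal/mol, a miss within the 1.2 kcal/mol that covers eight pairs in ten; the ranking is the same both times: the methoxycarbonyl member lies lower at B3LYP-D3(BJ)/def2-SVP and at ωB97M-V/def2-TZVP.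

How often such an estimate holds was counted on some computed cases of the class; for further cases it may hold less often.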